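`N#C[C:3](C#N)=[CH:6][CH2:8][N:7]=[N+:5]=[N-:2]`

Two cyano groups sit on C3 and an azide group sits on C8 in the step as drawn: `N#C[C:3](C#N)=[CH:6][CH2:8][N:7]=[N+:5]=[N-:2]>>N#C[C:3](C#N)([CH:6]=[CH2:8])[N:2]=[N+:5]=[N-:7]`. As drawn, from left to right, this step is a [3,3]-sigmatropic shift of an allylic azide (Winstein rearrangement). The reactant, `N#C[C:3](C#N)=[CH:6][CH2:8][N:7]=[N+:5]=[N-:2]`, is an open-chain alkene: C3 is doubly bonded to C6, and C8 is a methylene carbon joined to C6 by a single bond. The azide chain runs from N7, the atom attached to C8, through N5 to N2, the terminal nitrogen, which carries the formal negative charge. The product, `[CH2:8]=[CH:6][C:3](C#N)(C#N)[N:2]=[N+:5]=[N-:7]`, is built from the same atoms with a new connection. The new bond on the product side is N2-C3, between the terminal nitrogen of the azide and the carbon bearing the cyano groups. The bond that is gone is N7-C8. C8-C6 rises to a double bond, and C6-C3 drops to a single bond. In the product C8 is a methylene end, and with C6 it forms a vinyl group on C3. C3, drawn with three neighbours in the reactant, has four in the product. N2 is the azide atom attached to carbon in the product, and N7 is the terminal nitrogen with the formal negative charge. For both reaction energies the reactant side's energy is taken off the product side's: a difference between the reactant and the product, each at its lowest located minimum; in this class one molecule becomes another; the geometries, the harmonic frequencies and the energies all come from one level, B3LYP-D3(BJ)/def2-SVP in the gas phase. The correction of this step is -1.2 kcal/mol: its reaction energy is 14.6 kcal/mol in electronic energy and 13.4 kcal/mol with zero-point energy. Zero-point energy is what vibrations hold even at absolute zero; as many molecules leave as entered, and what changes is how stiff the vibrations are. Class aside, over 14,077 computed steps in which one molecule becomes another, none larger than 26 non-hydrogen atoms, around a median of 0.0 kcal/mol, four in five of the corrections lie from -0.9 kcal/mol to +1.8 kcal/mol; for a step whose class is not counted, that gives: the electronic reaction energy as it stands, margin 1.8 kcal/mol. Narrowed to this class (108 counted steps) the median correction is -0.5 kcal/mol and four in five fall between -0.9 kcal/mol and -0.3 kcal/mol; this step's own correction lies under that range. On a further step of the class the estimate of the reaction energy with zero-point energy is its electronic reaction energy less 0.5 kcal/mol, give or take 0.4 kcal/mol, that range's farthest reach from its median; neither margin says how accurate a reaction energy is at this level: each measures the spread of the correction. This step by the coarser rule: 14.6 kcal/mol unchanged, against 13.4 kcal/mol from the calculation, a gap of 1.2 kcal/mol, inside that rule's margin of 1.8 kcal/mol. The class's rule yields 14.6 kcal/mol less 0.5 kcal/mol, that is 14.1 kcal/mol, and leaves 0.7 kcal/mol to the computed 13.4 kcal/mol: outside the class's margin of 0.4 kcal/mol; on this step the class's rule is the closer of the two.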